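`C[CH2:1][CH2:8][NH:4][CH:6](N)NN`

A: Three bonds change as drawn. C1-H6 forms, C8-C1 breaks, and C6-H6 breaks. The reactant is `CCCNC(N)NN`, with labels `C[CH2:1][CH2:8][NH:4][CH:6](N)NN`.

B: Where do the atoms sit?

A: C1 is the middle methylene of the propyl chain, and C8 is the methylene bonded to N4. N4 is bonded to C6, which carries H6, an amino group and a hydrazino group. So C1, C8, N4, C6 and H6 make a ring of five reacting atoms.

B: And the products?

A: Ethane, `C[CH3:1]`, holding C1 and H6, and `[CH2-:8][NH:4][C:6](=[NH2+])NN`, drawn with a negative formal charge on C8 and a positive one on the nitrogen doubly bonded to C6.

B: Then the geometry. How long are the three bonds at the saddle point?

A: The calculation gives 1.49 Å for C1-H6 and 2.66 Å for C8-C1 and 1.33 Å for C6-H6 at the transition state.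

B: Lengths of different kinds of bond are awkward to set side by side. What do you use to say how far each has come?

A: Bond orders; by bond order is meant the Wiberg bond order in the IAO basis, by charge the IAO charge, at B3LYP-D3(BJ)/def2-SVP on the data set's geometries.

B: Of the two breaking bonds, which holds the greater bond order?

A: According to the calculation, the bond order of C6-H6 at the transition state, 0.52, is larger than that of C8-C1, 0.35.

B: And as shares of the change between reactant and product?

A: For the carbon-carbon bond, C8-C1 has made 65% of its change in bond order at the transition state. For the bond from C6 to the hydrogen, C6-H6 has made 43% of its change in bond order. The calculation finds that at the transition state, C8-C1 is further along than C6-H6.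

B: Where does the saddle point stand between the two sides?

A: By the calculated average, the three forming and breaking bonds have made 50% of their change in bond order on average at the transition state, and this is a central transition state.

B: C1 has a stretched bond to C8 and an incomplete one to the former H6. What charges do the carbons carry there?

A: The calculation puts -0.42 e on C1 at the transition state and -0.22 e on C8.

B: Now the energies. Under which convention?

A: Here the level is B3LYP-D3/TZVP in the gas phase and the energies are given in electronic energy, unless something else is named; a barrier is counted from the reactant as the data set optimised it on its own. The RGD1 data set gives the energies, at B3LYP-D3/TZVP; ours, on the set's geometries, are the bond orders and charges, at B3LYP-D3(BJ)/def2-SVP; the set assigned the saddle point to this reaction with a trained classifier, and it reports no path followed from it at a DFT level.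

B: How high is the barrier?

A: The calculation gives an 81.4 kcal/mol barrier in electronic energy at B3LYP-D3/TZVP in the gas phase (above the reactant as the data set optimised it on its own).

B: How do the two sides compare?

A: The calculation gives a 44.2 kcal/mol reaction energy in electronic energy at B3LYP-D3/TZVP in the gas phase (between the molecules of the two sides, each as the data set optimised it on its own).

B: And the way back?

A: For the back reaction the calculation gives a reverse barrier of 37.2 kcal/mol in electronic energy at B3LYP-D3/TZVP in the gas phase (above the separate products, each as the data set optimised it on its own).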